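The forecaster reasoned from one drawing and thought first of a cyclic array running through the atoms that carry the change.

The reaction as drawn: `C/[N:4]=[CH:6]/[CH:7]=[C:3](/c1ccco1)[CH3:2]>>C[NH:4]/[CH:6]=[CH:7]\[C:3](c1ccco1)=[CH2:2]`

As drawn, from left to right, this step is a [1,5] sigmatropic shift of hydrogen from a methyl group, cis to the imine carbon and facing the lone pair of nitrogen, to the nitrogen of a 1-azadiene, giving a dienamine.

What can be read off the drawing? H2 starts on the methyl carbon C2, which is joined to C3. C3 also carries the furyl group and a double bond to C7. C7 is joined to C6, and C6 is doubly bonded to N4, which bears a second methyl group. H2-C2 breaks and H2-N4 forms in the same step. C6-N4 drops to a single bond, and C3-C7 drops to a single bond. C7-C6 rises to a double bond, and C2-C3 rises to a double bond.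

How high should the climb be? The forecaster thought the furyl group would conjugate with both ends of the step and stabilize them about equally. It reasoned that nitrogen should take up the hydrogen somewhat better than a carbon end would, and that this should shave a little off the barrier of a pure hydrocarbon shift. It expected the cost of a partially bonded hydrogen bridging two distant atoms to outweigh that gain, and it concluded with a single figure for the climb.

How long should the two bonds to H2 be at the transition state? The forecaster expected the breaking bond H2-C2 to be stretched well beyond its normal length. It expected the forming bond H2-N4 to be still clearly elongated.

What should the transition state look like? The forecaster expected the imine and the product to lie close in energy, with the product perhaps slightly less stable. It reasoned that bond making and bond breaking should then be roughly balanced, and it concluded that the transition state would be central.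

The climb comes next, now from the calculation. What follows is free energy (harmonic, 1 M) at ωB97X-D/def2-SVP on geometries from B3LYP-D3(BJ)/def2-SVP in the gas phase, with each barrier counted from the minimum at the reactant end of the path, wherever nothing else is named. For this step the calculation gives a barrier of 24.7 kcal/mol in free energy (harmonic, 1 M) above the minimum at the reactant end of the path at ωB97X-D/def2-SVP//B3LYP-D3(BJ)/def2-SVP in the gas phase. The blind forecast of 32.0 kcal/mol for the barrier in free energy (harmonic, 1 M) above the minimum at the reactant end of the path at ωB97X-D/def2-SVP//B3LYP-D3(BJ)/def2-SVP in the gas phase lies 7.3 kcal/mol over the calculated value. The same path carries a 5.5 kcal/mol reaction energy in free energy (harmonic, 1 M) between the minima at the two ends of the path at ωB97X-D/def2-SVP//B3LYP-D3(BJ)/def2-SVP in the gas phase. At this level, the product lies further above the imine than the forecaster expected.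

What happens to the two bonds to the moving hydrogen? The methyl side starts with H2-C2 at 1.10 Å at the reactant end of the path. The optimised structure has H2-C2 at 1.42 Å at the transition state. The forecast of 1.40 Å for H2-C2 is 0.02 Å shorter than the calculated value and counts as a hit. The nitrogen side offers H2-N4 at 1.02 Å at the product end of the path as its reference, and the optimised structure has H2-N4 at 1.30 Å at the transition state. The forecast of 1.32 Å for H2-N4 is 0.02 Å longer than the calculated value and counts as a hit.

How much bonding does each changing bond carry at the saddle point? Bond orders are Wiberg bond orders in the IAO basis and charges are IAO charges, at B3LYP-D3(BJ)/def2-SVP. The moving hydrogen is held by H2-N4 with a bond order of 0.46 at the transition state and H2-C2 with a bond order of 0.43. Along the chain stand C2-C3 with a bond order of 1.29 and C7-C6 with a bond order of 1.36. Beside them stand C3-C7 with a bond order of 1.39 and C6-N4 with a bond order of 1.52.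

Where does charge sit on the three atoms of the shift? The moving hydrogen starts with H2 with a charge of 0.16 e at the reactant end of the path and reaches H2 with a charge of 0.22 e at the transition state. The methyl carbon starts with C2 with a charge of -0.39 e at the reactant end of the path and reaches C2 with a charge of -0.47 e at the transition state. The receiving nitrogen starts with N4 with a charge of -0.28 e at the reactant end of the path and reaches N4 with a charge of -0.26 e at the transition state.

What motion carries the system across the saddle point? The optimised structure has a single imaginary frequency of 1765i cm-1. H2-N4 makes up 51% of the stretching of the two forming and breaking bonds in the imaginary mode, and H2-C2 makes up 49% of the stretching of the two forming and breaking bonds in the imaginary mode.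

Last comes the look of the transition state. H2-N4 has made 52% of its change in bond order at the transition state, and H2-C2 has made 55% of its change in bond order. The two forming and breaking bonds have made 53% of their change in bond order on average. The two bonds also show a synchronicity of 0.97 at the transition state. At the transition state, H2-C2 and H2-N4 are about equally far along. Along the path the bonds change in one stage. The blind forecast that the transition state would be central holds: the saddle point is central.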